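`C[c:5]1[n:3][n:6](C2OCCO2)[c:4](=O)[o:2]1>>C[C:5]#[N+:3][N-:6]C1OCCO1.O=[C:4]=[O:2]`

`C[Si](C)(C)C[n:6]1[n:3][c:5](C)[o:2][c:4]1=O>>C[Si](C)(C)C[N-:6][N+:3]#[C:5]C.O=[C:4]=[O:2]`

The two reactions drawn here belong to one class: read from left to right, each is a loss of carbon dioxide from a 1,3,4-oxadiazol-2(3H)-one to a nitrile imine.

What stays the same in both reactions is the reacting ring and the way it comes apart. The ring has five atoms, joined in the sequence O2, C4, N6, N3, C5 and back to O2; C4 carries an exocyclic carbonyl oxygen, and C5 carries a methyl group. Two ring bonds break, C5-O2 and N6-C4, and none forms. C4 departs with O2 and its carbonyl oxygen as carbon dioxide, in which C4-O2 is drawn as a double bond. What remains is the chain C5, N3, N6: C5-N3 is drawn as a triple bond, N3 bears a positive formal charge, N6 bears a negative one, and the methyl group stays on C5. The one group that is changed sits on N6, an atom that loses a bond in the reaction, and it stays on N6 in the product. In the 1,3-dioxolan-2-yl member, N6 is bonded to the ring carbon between the two oxygen atoms of a saturated five-membered ring. In the (trimethylsilyl)methyl member, N6 is bonded to a methylene carbon, and that carbon is bonded to a silicon atom bearing three methyl groups.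

The zero of both barriers is the reactant at its lowest located minimum; at 1.0 kcal/mol or less a gap counts as too close to call; no structure is optimised anew for the other kind of energy: geometries and harmonic frequencies are those of B3LYP-D3(BJ)/def2-SVP; all barriers here come from one level, B3LYP-D3(BJ)/def2-SVP, in the gas phase; the free energies are for 298.15 K, each molecule taken as an ideal gas at 1 atm.

In electronic energy one finds a barrier of 53.9 kcal/mol for the 1,3-dioxolan-2-yl member and of 55.0 kcal/mol for the (trimethylsilyl)methyl member; the 1,3-dioxolan-2-yl member's is the lower by 1.1 kcal/mol.

The 1,3-dioxolan-2-yl member's barrier stands at 49.0 kcal/mol and the (trimethylsilyl)methyl member's at 50.6 kcal/mol in free energy: the 1,3-dioxolan-2-yl member has the lower one, by 1.6 kcal/mol.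

From electronic energy to free energy the 1,3-dioxolan-2-yl member's barrier moves by -4.9 kcal/mol and the (trimethylsilyl)methyl member's by -4.4 kcal/mol; the gap between the two, counted as the (trimethylsilyl)methyl member's barrier less the 1,3-dioxolan-2-yl member's, changes from +1.1 kcal/mol to +1.6 kcal/mol, by 0.5 kcal/mol.

Among 86 counted pairs that 41 reactions of the class form, a barrier's move has a median size of 5.6 kcal/mol, a gap's move one of 0.5 kcal/mol, and eight of ten gaps move by no more than 1.2 kcal/mol; the order that is called in electronic energy, in 29 pairs, stands in free energy in 28, is turned round in none and is too close to call in 1; the count holds this pair too.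

If a further pair of this class is in question, the gap in free energy is usually found within 1.2 kcal/mol of the gap in electronic energy; against a gap's 0.5 kcal/mol, a barrier's own median move is 5.6 kcal/mol: twice as much or more; these numbers leave aside how near the harmonic treatment comes to the truth.

For this pair the gap's move is 0.5 kcal/mol: within the 1.2 kcal/mol of eight in ten; and the order stands: the lower barrier is the 1,3-dioxolan-2-yl member's in electronic energy and in free energy.

How often such an estimate holds was counted on some computed cases of the class; for further cases it may hold less often.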